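The bonds to be made and broken in `CN(C)C(=O)[C:4]1([Se@:9](C)=[O:1])CC[CH2:8]1>>CN(C)C(=O)[C:4]1=[CH:8]CC1.C[Se:9][OH:1]` are H8-O1, which forms, and H8-C8 and C4-Se9, which break. As drawn, from left to right, this step is a selenoxide syn elimination. The reactant is built on a four-membered carbon ring. Its ring atom C4 bears the dimethylamide group and Se9, and the neighbouring ring atom C8 is a methylene carbon that carries H8. Se9 is drawn as a stereocentre; besides C4, it bears a methyl group and O1, to which it is doubly bonded. At the saddle point the reacting atoms H8, O1, Se9, C4 and C8 form a ring of five atoms. C8-C4 rises to a double bond, and Se9-O1 drops to a single bond. In the ring product `CN(C)C(=O)[C:4]1=[CH:8]CC1`, C4 bears the dimethylamide group and no selenium, and C8 bears one hydrogen. In the second product `C[Se:9][OH:1]`, Se9 bears the methyl group and O1, and O1 bears the former H8. Barriers from the reactant at its lowest located minimum, in electronic energy, in the gas phase, on geometries optimised at B3LYP-D3(BJ)/def2-SVP. This step's barrier is 26.5 kcal/mol at M06-2X/def2-TZVP and 27.3 kcal/mol at ωB97M-V/def2-TZVP: it moves by +0.8 kcal/mol. The class's own record, 151 steps computed alike: a median move of +0.7 kcal/mol, eight of ten from +0.4 kcal/mol to +1.1 kcal/mol: this step lies inside that span. For a next step of this class computed alike, add the class's median to its barrier at M06-2X/def2-TZVP and allow 0.4 kcal/mol either way for the barrier at ωB97M-V/def2-TZVP: in eight of ten cases or more a counted step stayed within the allowance. Left as it stands, this step's 26.5 kcal/mol at M06-2X/def2-TZVP lies 0.8 kcal/mol from its barrier at ωB97M-V/def2-TZVP; after the median is added the sum, 27.2 kcal/mol, stands 0.1 kcal/mol away, within the allowance. This step is not among the 151 steps counted.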